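A: The forecaster's first thought, on seeing `[H]/N=C(/C)N(O)[CH2:7][OH:5]`, was that a four-membered arrangement of C7, H7, H5 and O5 should make this a costly way to expel dihydrogen.

B: Let me read the drawing before we go on. C7 carries H7 and the hydroxyl oxygen O5, and O5 carries H5. In the products `[H]/N=C(/C)N(O)C=O` and `[H][H]` the two hydrogens have left as a pair.

A: Yes. C7-H7 breaks, O5-H5 breaks, H5-H7 forms. The carbon-oxygen bond, drawn single on the left, is drawn double on the right. The reacting atoms close a ring of four atoms at the saddle point.

B: How did the forecaster get from there to a barrier?

A: It reasoned that two strong bonds to hydrogen would have to give way inside that small ring. It pictured H7 leaving like a hydride toward a proton-like H5. The forecaster thought that such eliminations from plain alcohols should be very costly. It expected the lone pair on the neighbouring nitrogen to steady the positive charge that would grow on C7. The forecaster argued that the hydroxyl group on that nitrogen would take back part of this help. The barrier should then come out somewhat under that of an unsubstituted alcohol.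

B: And the geometry?

A: The forecaster reasoned that C7-H7 would have to stretch a long way, since a hydride should travel some distance to reach the proton. It thought that O5-H5 should loosen more readily and stretch by a smaller amount. With both old bonds partly gone and the new one taking shape, the forecaster judged that the saddle point would be central.

B: Then let us go through the computed structure. Which geometry do we start from?

A: The reactant end has C7-H7 measuring 1.11 Å at the reactant end of the path and O5-H5 measuring 0.97 Å. At the saddle point the optimised structure has C7-H7 measuring 1.72 Å at the transition state.

B: For that carbon-hydrogen distance, the forecast of 1.52 Å for C7-H7 is 0.20 Å shorter than the calculated value.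

A: The hydroxyl bond comes next, with O5-H5 measuring 1.23 Å.

B: The forecast of 1.28 Å for O5-H5 is 0.05 Å longer than the calculated value and counts as a hit. What of the new bond?

A: The calculation places H5-H7 measuring 1.12 Å, against H5-H7 measuring 0.76 Å at the product end of the path. The saddle point carries a single imaginary frequency of 2456i cm-1, and within that mode H5-H7 makes up 55% of the stretching of the three forming and breaking bonds in the imaginary mode.

B: How high is the climb? State the convention before the number.

A: The convention: unless something else is named, an energy here is an electronic energy at ωB97M-V/def2-TZVP on geometries from B3LYP-D3(BJ)/def2-SVP in the gas phase, and a barrier is counted from the minimum at the reactant end of the path. On that footing the step has a barrier in electronic energy above the minimum at the reactant end of the path at ωB97M-V/def2-TZVP//B3LYP-D3(BJ)/def2-SVP in the gas phase that comes to 81.5 kcal/mol.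

B: As to the height, the blind forecast of 84.0 kcal/mol for the barrier in electronic energy above the minimum at the reactant end of the path at ωB97M-V/def2-TZVP//B3LYP-D3(BJ)/def2-SVP in the gas phase lies 2.5 kcal/mol over the calculated value. What does the step cost from end to end?

A: The computed path ends with an 11.2 kcal/mol reaction energy in electronic energy between the minima at the two ends of the path at ωB97M-V/def2-TZVP//B3LYP-D3(BJ)/def2-SVP in the gas phase.

B: Now, how far have the bonds come at the top? Say what the measures mean.

A: A note on terms: bond orders are Wiberg bond orders in the IAO basis and charges are IAO charges, at B3LYP-D3(BJ)/def2-SVP. By that measure C7-H7 has covered 68% of the way to its product bond order at the transition state, and O5-H5 has covered 57% of the way to its product bond order.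

B: And the hydrogen-hydrogen bond?

A: There H5-H7 has covered 32% of the way to its product bond order. The carbon-oxygen bond shows a bond order of 1.17 for C7-O5.

B: Do the pieces of the change come in separate phases?

A: In the calculation, along the path the bonds change in one stage, with a synchronicity of 0.80 at the transition state. Over the set, on average the three forming and breaking bonds stand at 52% of their change in bond order at the transition state.

B: Where on the path does the saddle point sit?

A: On its position, the blind forecast that the transition state would be central holds: the saddle point is central.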